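`C[C:3]#[N+:8][O-:7].[CH2:4]=[S:5]`

The single change between the two structures is the group on C4 of the sulfur partner: a hydrogen in one member, a methoxymethyl group in the other. The hydrogen member is drawn as `C[C:3]#[N+:8][O-:7].[CH2:4]=[S:5]>>C[C:3]1=[N:8][O:7][CH2:4][S:5]1`, and the methoxymethyl member as `C[C:3]#[N+:8][O-:7].COC[CH:4]=[S:5]>>COC[C@H:4]1[O:7][N:8]=[C:3](C)[S:5]1`. The sulfur partner is thus `C=S` in one case and `COCC=S` in the other, while `C[C:3]#[N+:8][O-:7]` is common to both, with its methyl group on C3 and with N8 and O7 at the end of the chain.

Reading the drawings, C3-S5 and O7-C4 are the two new bonds, and a ring of five atoms closes. S5-C4 drops to a single bond, and C3-N8 goes from the triple bond as drawn to a double bond. The varied group sits directly on C4, an atom that gains a bond, and next to S5 across the old double bond. Its ether oxygen stands two bonds from C4. In the hydrogen member C4 is a methylene end; in the methoxymethyl member it holds one hydrogen and the group, and in the drawn product it is a stereocentre.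

This leaves several questions open. What does the group do to the barrier? How far has each new bond come at the transition state? Which reacting atoms carry a different charge there? Where does each step end?

The barrier comes first. The level is ωB97M-V/def2-TZVP//B3LYP-D3(BJ)/def2-SVP in the gas phase and the energies are given in electronic energy, unless something else is named; a barrier is counted from the separated molecules. In the calculation, going from the hydrogen member to the methoxymethyl member raises the barrier in electronic energy above the separated molecules at ωB97M-V/def2-TZVP//B3LYP-D3(BJ)/def2-SVP in the gas phase by 1.1 kcal/mol, from 0.9 kcal/mol to 2.0 kcal/mol.

Now the transition states, where the reacting atoms form a ring of five atoms in both members. Bond orders are Wiberg bond orders in the IAO basis and charges are IAO charges, at B3LYP-D3(BJ)/def2-SVP. As for the position on the path, the transition state is early in both members. The bond to ask about is O7-C4, at the carbon that carries the group, and then C3-S5. O7-C4 and C3-S5 are about equally far along at the transition state of the hydrogen member. Turning to the other structure, at the transition state of the methoxymethyl member, C3-S5 and O7-C4 are about equally far along. Set side by side, the two members are about the same in the share of its change in bond order that C3-S5 has made, the share of its change in bond order that O7-C4 has made and the charge on C3, all at the transition state.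

The charges come next, beginning with the atom that carries the group. The charge on C4 at the transition state of the methoxymethyl member, -0.18 e, is more positive than that at the transition state of the hydrogen member, -0.32 e. Across the new bond from that carbon, the charge on O7 at the transition state of the hydrogen member, -0.30 e, is more positive than that at the transition state of the methoxymethyl member, -0.33 e. At the neighbouring sulfur, the charge on S5 at the transition state of the hydrogen member, -0.07 e, is more positive than that at the transition state of the methoxymethyl member, -0.10 e.

Where does each step end, once the ring is closed? The reaction energy in electronic energy between the separate, relaxed molecules of the two sides at ωB97M-V/def2-TZVP//B3LYP-D3(BJ)/def2-SVP in the gas phase for the hydrogen member, -50.2 kcal/mol, and that for the methoxymethyl member, -50.0 kcal/mol, are about the same.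

The two barriers can be read once more on the geometry's own footing: the barrier in electronic energy above the separated molecules at B3LYP-D3(BJ)/def2-SVP in the gas phase for the hydrogen member, -2.1 kcal/mol, and that for the methoxymethyl member, -1.4 kcal/mol, are about the same.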